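`N#C[C:9]([CH:7]=[CH2:8])=[CH2:5].N#C[C:6]#[C:3]C#N`

Student: C8-C6 and C5-C3 have to form in `N#C[C:9]([CH:7]=[CH2:8])=[CH2:5].N#C[C:6]#[C:3]C#N>>N#C[C:9]1=[CH:7][CH2:8][C:6](C#N)=[C:3](C#N)[CH2:5]1`, but which bonds have to break, and what else changes?

Tutor: Two molecules stand on the left, the diene `C=CC(=C)C#N` and the alkyne `N#CC#CC#N`, and one stands on the right, `N#CC1=CCC(C#N)=C(C#N)C1`.

As drawn, from left to right, this step is a Diels-Alder reaction with an alkyne as the dienophile.

C5, C9, C7 and C8 make up a chain of four carbons, with double bonds C9-C5 and C8-C7 at its two ends and the single bond C7-C9 between them. C7 bears one hydrogen, and C9 bears a cyano group. The triple bond C6-C3 has a cyano group on each of its two carbons. The molecule on the right has a ring of six carbons, joined in the order C9, C7, C8, C6, C3, C5. As drawn, no bond breaks outright: every pair of atoms bonded on the left is still bonded on the right. The changes between those atoms are these: C9-C5 drops to a single bond, C8-C7 drops to a single bond, C7-C9 rises to a double bond, and C6-C3 drops to a double bond. The two new bonds are C8-C6 and C5-C3, and each joins a methylene carbon to a carbon bearing a cyano group.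

Reaction energies are differences between the separate, relaxed molecules of the two sides; only the level of the energy changes: the geometries are those of B3LYP-D3(BJ)/def2-SVP; the comparison is of electronic energies in the gas phase. This step's reaction energy reads -66.2 kcal/mol at M06-2X/def2-TZVP and -69.7 kcal/mol at ωB97M-V/def2-TZVP: a shift of -3.5 kcal/mol. Within the class, over 121 counted steps, the shift has a median of -4.1 kcal/mol, eight of ten from -5.1 kcal/mol to -3.3 kcal/mol; this step, one of those counted, lies inside that span. With a further step of this class in hand, its reaction energy at M06-2X/def2-TZVP less 4.1 kcal/mol stands for the one at ωB97M-V/def2-TZVP, usually to within 1.0 kcal/mol, as far as that span reaches from the median; the margin is on the shift between the two levels alone, not on how accurate either level is. For this step the rule yields -66.2 kcal/mol less 4.1 kcal/mol, that is -70.3 kcal/mol, against -69.7 kcal/mol at ωB97M-V/def2-TZVP, a gap of 0.6 kcal/mol, inside the margin.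

How often such an estimate holds was counted on some computed cases of the class; for further cases it may hold less often.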